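The bond to break in `C=C1[CH-:1][C:8](=[CH2:4])[NH2+:5]1>>C=C([CH:1]=[C:8]=[CH2:4])[NH2:5]` is C8-N5. The steps classed with this one are steps that start from one molecule, taken from a public data set and computed anew; they share one pattern of bonds with it: a carbon-nitrogen bond breaks and a carbon-carbon single bond becomes a double bond. Membership goes by the changing bonds and by which of them share an atom, not by what else the molecule bears; the largest member has 10 non-hydrogen atoms.

What does the reactant look like as drawn? It is a four-membered ring of C1, C8, N5 and one unlabelled carbon, and that unlabelled carbon, bonded to both C1 and N5, bears a methylene end by a double bond. C1 carries one hydrogen and the formal negative charge. N5 carries two hydrogens and the formal positive charge. C8 stands between C1 and N5, carries no hydrogen, and bears C4, a second methylene end, by a double bond.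

What happens to the ring? C8-N5 breaks, and the ring opens. C8-C1 rises to a double bond.

What is new in the product? It is an open chain with no ring and no formal charge. C1, C8 and C4 are an allene unit, in which C8 bears double bonds to C1 and C4 and C1 bears one hydrogen. N5 is now an amino group on the unlabelled carbon, which also bears its methylene end and C1.

Barriers from the minimum at the reactant end of the path, in electronic energy, in the gas phase, on geometries optimised at B3LYP-D3(BJ)/def2-SVP. This step's barrier reads 11.0 kcal/mol at M06-2X/def2-TZVP and 9.9 kcal/mol at ωB97M-V/def2-TZVP, a move by -1.1 kcal/mol. In its class, 87 steps computed alike, the same change comes to -0.9 kcal/mol in the median and to between -1.5 kcal/mol and -0.3 kcal/mol in eight of ten: this step lies inside that span. What carries over to a next step computed alike is the barrier at M06-2X/def2-TZVP plus the class's median, with an allowance of 0.6 kcal/mol, as an estimate of the barrier at ωB97M-V/def2-TZVP: it held in eight of ten or more of these steps. Taken as it is, this step's barrier at M06-2X/def2-TZVP misses the one at ωB97M-V/def2-TZVP by 1.1 kcal/mol; once the median is added the distance is 0.2 kcal/mol (the sum: 10.1 kcal/mol): within the allowance. This step belongs to the 87 steps counted.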